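When `C[C:6]1=[C:7](Oc2ccccc2)[CH2:4]O[CH2:5]1` loses two hydrogen atoms as one molecule, what does the group on C7 do to the barrier? That reactant is a five-membered ring with one oxygen atom and one carbon-carbon double bond, and its phenoxy group stands on a carbon of the double bond. The drawn reaction is `C[C:6]1=[C:7](Oc2ccccc2)[CH2:4]O[CH2:5]1>>C[c:6]1[c:7](Oc2ccccc2)[cH:4]o[cH:5]1.[H][H]`. The partner in this comparison, `C[C:6]1=[C:7](Br)[CH2:4]O[CH2:5]1`, differs in one group alone: a bromo group stands on C7 in place of the phenoxy group.

In both members, H4-C4 and C5-H5 break and H4-H5 forms. C7 is bonded to C4, which loses H4. C5, which loses H5, is reached from C7 through C6. The varied group therefore stands next to one reacting carbon and one atom further from the other. Three questions are open. What happens to the barrier when the group is exchanged? Do the two breaking bonds stay in balance in each member? Does the exchange touch the forming bond or the reacting atoms?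

The level is ωB97M-V/def2-TZVP//B3LYP-D3(BJ)/def2-SVP in the gas phase and the energies are given in electronic energy, unless something else is named; a barrier is counted from the reactant at its lowest located minimum. For the exchange of the group, going from the phenoxy member to the bromo member raises the barrier in electronic energy above the reactant at its lowest located minimum at ωB97M-V/def2-TZVP//B3LYP-D3(BJ)/def2-SVP in the gas phase by 1.7 kcal/mol, from 54.6 kcal/mol to 56.3 kcal/mol.

Charges are IAO charges and bond orders are Wiberg bond orders in the IAO basis, at B3LYP-D3(BJ)/def2-SVP. Start with H4-C4, on the carbon bonded to C7, and set C5-H5 beside it: H4-C4 at the transition state of the phenoxy member, 1.52 Å, and C5-H5, 1.51 Å, are about the same. In the calculation, H4-C4 and C5-H5 are about equally far along at the transition state of the phenoxy member. The bromo group on C7 brings the same pair of bonds into view: H4-C4 at the transition state of the bromo member, 1.51 Å, and C5-H5, 1.52 Å, are about the same, and C5-H5 and H4-C4 are about equally far along at the transition state of the bromo member.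

H4-H5 and the reacting atoms remain, and across the pair, the two members are about the same in the H4-H5 distance, the H4-C4 distance, the C5-H5 distance, the charge on H4, the charge on C4, the charge on C5 and the charge on H5, all at the transition state. As for the place of the saddle point on the path, the transition state is central in both members.

The step ends with the substituted ring and free dihydrogen, and the reaction energy in electronic energy between the separate, relaxed molecules of the two sides at ωB97M-V/def2-TZVP//B3LYP-D3(BJ)/def2-SVP in the gas phase for the phenoxy member, 17.0 kcal/mol, and that for the bromo member, 17.7 kcal/mol, are about the same. Last, for the level of the optimised structures, the barrier in electronic energy above the reactant at its lowest located minimum at B3LYP-D3(BJ)/def2-SVP in the gas phase for the bromo member, 53.2 kcal/mol, is higher than that for the phenoxy member, 51.6 kcal/mol.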